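In `C[C@@:6]12C(C3CC3)=[CH:8][C@@H:10]([N:1]=[N:3]1)[N:4]=[N:2]2>>C[c:6]1c(C2CC2)[cH:8][cH:10][n:1][n:3]1.[N:4]#[N:2]`, the reacting bridgehead C6 of the reactant carries a methyl group, its neighbouring alkene carbon carries a cyclopropyl group, and the other reacting bridgehead, C10, carries one hydrogen, as does its neighbour C8. The step drawn here, read from left to right, is a retro-Diels-Alder loss of dinitrogen from the bicyclic adduct of an azine and an alkyne. The two bridgeheads of the adduct, C6 and C10, are linked by three bridges of two atoms each: N3 and N1, joined by a double bond; N2 and N4, joined by a double bond; and the alkene unit that ends in C8. Any two of these bridges close a six-membered ring with the bridgeheads. Two bonds break, C6-N2 and N4-C10. These are the bonds that tie the N2-N4 bridge to the bicyclic frame, and with their loss that bridge leaves as dinitrogen, in which N2-N4 is a triple bond. The other two bridges and the bridgeheads make up the new pyridazine ring. Within it, C6-N3, C10-N1 and C10-C8 gain double-bond character, and N1-N3 loses double-bond character. In the product, C6 bears the methyl group and stands between N3 and the cyclopropyl-bearing carbon, and C10 bears its hydrogen and stands between N1 and C8. The two barriers are taken from the reactant at its lowest located minimum; one level serves throughout, B3LYP-D3(BJ)/def2-SVP, for geometries and harmonic frequencies too; free energies are for an ideal gas at 1 atm, 298.15 K; in this class one molecule passes through the saddle point. A Gibbs free energy of activation adds to the electronic barrier the changes in zero-point energy, thermal enthalpy and, times minus the temperature, entropy. In free energy the barrier of this step reads 0.3 kcal/mol, in electronic energy 1.1 kcal/mol: they differ by the correction, -0.8 kcal/mol. Four in five corrections among 53 counted steps of this class fall between -1.0 kcal/mol and -0.7 kcal/mol; the median is -0.8 kcal/mol; the step told here lies inside that range. A margin of 0.2 kcal/mol around the electronic barrier less 0.8 kcal/mol took in at least four in five of these steps: keep it for a further step. Here: 0.3 kcal/mol with the median correction, 0.3 kcal/mol by the calculation: 0.0 kcal/mol apart, inside the margin.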